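`C/[CH:9]=[CH:5]\[CH:4](N)[CH2:2][NH2:3]`

Six atoms carry every change in this step: H3, N3, C2, C4, C5 and C9, and at the saddle point they form a ring of six. The reactant `C/[CH:9]=[CH:5]\[CH:4](N)[CH2:2][NH2:3]` holds them as a chain. N3 bears H3 and is bonded to C2; C2 is bonded to C4, the carbon with the other amino group; C4 is bonded to C5, and C5 is doubly bonded to C9, which bears the methyl group.

What has to happen for the products `C[CH2:9]/[CH:5]=[CH:4]\N` and `[NH:3]=[CH2:2]` to appear? N3-H3 breaks and C9-H3 forms, which moves the hydrogen from one end of the chain to the other. C4-C2 breaks, and the molecule comes apart there. C2-N3 rises to a double bond, C4-C5 rises to a double bond, and C5-C9 drops to a single bond.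

The structures tell which bonds change; they are silent on the price. How high is the barrier, and how far does the answer depend on the level that is asked? A convention is needed before any energy is quoted: unless something else is named, an energy here is an electronic energy at B3LYP-D3(BJ)/def2-SVP in the gas phase, and a barrier is counted from the minimum at the reactant end of the path. The saddle point and the minima on both sides were optimised at B3LYP-D3(BJ)/def2-SVP, and every other level is a single point on those geometries.

At the geometry's own level the climb comes out as a 43.7 kcal/mol barrier in electronic energy above the minimum at the reactant end of the path at B3LYP-D3(BJ)/def2-SVP in the gas phase. Where do the fragments end up? The calculation finds a reaction energy of 15.6 kcal/mol in electronic energy between the minima at the two ends of the path at B3LYP-D3(BJ)/def2-SVP in the gas phase.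

What does the neighbouring level say? There the same step has a 45.6 kcal/mol barrier in electronic energy above the minimum at the reactant end of the path at B3LYP/def2-SVP//B3LYP-D3(BJ)/def2-SVP in the gas phase. Set against the starting level, in electronic energy in the gas phase, the change from B3LYP-D3(BJ)/def2-SVP to B3LYP/def2-SVP//B3LYP-D3(BJ)/def2-SVP raises the barrier, counted from the minimum at the reactant end of the path, by 1.9 kcal/mol. The two ends of the path are separated by a reaction energy of 15.2 kcal/mol in electronic energy between the minima at the two ends of the path at B3LYP/def2-SVP//B3LYP-D3(BJ)/def2-SVP in the gas phase.

And the remaining level? It yields a 52.9 kcal/mol barrier in electronic energy above the minimum at the reactant end of the path at ωB97M-V/def2-TZVP//B3LYP-D3(BJ)/def2-SVP in the gas phase, along with a reaction energy of 17.1 kcal/mol in electronic energy between the minima at the two ends of the path at ωB97M-V/def2-TZVP//B3LYP-D3(BJ)/def2-SVP in the gas phase. As for the shift, in electronic energy in the gas phase, the change from B3LYP-D3(BJ)/def2-SVP to ωB97M-V/def2-TZVP//B3LYP-D3(BJ)/def2-SVP raises the barrier, counted from the minimum at the reactant end of the path, by 9.2 kcal/mol.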